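`C/[C:3]([OH:2])=[C:9](N)/[N:1]=[CH:8]/C`

In the reactant a methyl group and the hydroxyl oxygen O2 sit on C3, and a double bond joins C3 to C9. The step as drawn is `C/[C:3]([OH:2])=[C:9](N)/[N:1]=[CH:8]/C>>C[C:3](=[O:2])[C:9]1(N)[NH:1][CH:8]1C`. C9 carries an amino group and the imine nitrogen N1, while C8, at the other end of the double bond from N1, carries the second methyl group. Two bonds form, C9-C8 and N1-H2, and one breaks, O2-H2. C9-C3 drops to a single bond, C3-O2 rises to a double bond and C8-N1 drops to a single bond. The product as drawn has a ring of three atoms, one nitrogen and two carbons.

From the structures one would expect the carbon-carbon closure to be the hard part. The forecaster reasoned that only N1 separated C9 from C8, and that closing them would squeeze the angle at N1 and pull the reactant out of conjugation. The forecaster expected a late transition state with C9-C8 already short. H2 was thought to move between two heavy atoms locked close together, so that O2-H2 would weaken exactly as N1-H2 grew. C9-C8 should lag behind that transfer. The path should then run in two stages, with proton migration first and ring closure second. Closing the ring from a conjugated reactant through a late transition state should set the height of the barrier.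

What follows is electronic energy at B3LYP-D3(BJ)/def2-SVP in the gas phase wherever nothing else is named, with each barrier counted from the minimum at the reactant end of the path. Here by bond order is meant the Wiberg bond order in the IAO basis. Start with C9-C8, N1-H2 and O2-H2 on the climb. At 24% of the stretch of the path in which the bonds change the electronic energy at B3LYP-D3(BJ)/def2-SVP in the gas phase is 57.3 kcal/mol above the minimum at the reactant end of the path, with C9-C8 at 1.90 Å (bond order 0.35), N1-H2 at 1.81 Å (0.13), O2-H2 at 1.01 Å (0.72).

Where does the transition state lie? The transition state comes at 31% of the stretch of the path in which the bonds change. The climb comes out as a barrier in electronic energy above the minimum at the reactant end of the path at B3LYP-D3(BJ)/def2-SVP in the gas phase that comes to 57.5 kcal/mol. Beside it stands a barrier in electronic energy above the minimum at the reactant end of the path at ωB97M-V/def2-TZVP//B3LYP-D3(BJ)/def2-SVP in the gas phase that comes to 54.9 kcal/mol. The blind forecast of 36.0 kcal/mol for the barrier in electronic energy above the minimum at the reactant end of the path at B3LYP-D3(BJ)/def2-SVP in the gas phase was 21.5 kcal/mol too low. On the timing of the saddle point, the blind forecast that the transition state would be late does not hold: judged by how far the bond changes have come, the transition state is early.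

Now H2, between O2 and N1. At 49% of the stretch of the path in which the bonds change the electronic energy at B3LYP-D3(BJ)/def2-SVP in the gas phase is 55.7 kcal/mol above the minimum at the reactant end of the path, with C9-C8 at 1.77 Å (bond order 0.54), N1-H2 at 1.57 Å (0.29), O2-H2 at 1.10 Å (0.57).

The point at 49% of that stretch is not the path's end: its energy stands 47.0 kcal/mol above the minimum at the product end of the path. The calculation gives an 8.7 kcal/mol reaction energy in electronic energy between the minima at the two ends of the path at B3LYP-D3(BJ)/def2-SVP in the gas phase.

Do the bonds change one after the other? Along the path N1-H2 lags behind C9-C8, and along the path C9-C8 changes before O2-H2. The forecast that C9-C8 would lag behind the proton transfer does not hold. For H2 itself, the blind forecast that the two bonds would change together along the path holds: along the path O2-H2 and N1-H2 change together. The forecast that the path would run in two stages does not hold: along the path the bonds change in one stage.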